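I start with the drawn atoms. One member of the series reads `C1CC1[C:2]([CH:6]=[CH2:9])=[CH2:7].O=C[C:1](Cl)=[CH2:3]>>O=C[C@:1]1(Cl)[CH2:9][CH:6]=[C:2](C2CC2)[CH2:7][CH2:3]1`. The diene `[CH2:9]=[CH:6][C:2](=[CH2:7])C1CC1` has the cyclopropyl group standing on C2, an inner carbon of the diene. C2 is bonded to C6 and to the methylene end C7. C9, the other methylene end, is bonded to C6. The other reactant, `[CH2:3]=[C:1](Cl)C=O`, is the same in every member: C1 carries a chlorine and the formyl group, and C3 is its methylene end.

Now I pair the ends. C9-C1 forms. C7-C3 forms. C6-C2 rises to a double bond. C9-C6 drops to a single bond, C2-C7 drops to a single bond, and C1-C3 drops to a single bond. At the transition state the reacting atoms form a ring of six atoms. All seven members share this change. C2 is itself a reacting atom, so the group that varies stands directly on the new ring, next to C7.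

I sort the members by the atom that joins the group to C2. Carbon joins the cyclopropyl group in `[CH2:9]=[CH:6][C:2](=[CH2:7])C1CC1`, the trifluoromethyl group in `[CH2:9]=[CH:6][C:2](=[CH2:7])C(F)(F)F` and the ethyl group in `[CH2:9]=[CH:6][C:2](=[CH2:7])CC`. A halogen stands directly on C2 in the chloro diene `C=CC(=C)Cl`, the fluoro diene `C=CC(=C)F` and the bromo diene `C=CC(=C)Br`. Oxygen joins the acetoxy group in `C=CC(=C)OC(C)=O`.

Two things are open. How high is the barrier for each member? Which other quantity moves with it?

Before any number, the convention: energies are given in electronic energy at ωB97M-V/def2-TZVP//B3LYP-D3(BJ)/def2-SVP in the gas phase, unless something else is named, and a barrier is counted from the separated molecules. The members are compared by their exo transition states, and the endo ones are left out.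

I set neighbours side by side. The barrier in electronic energy above the separated molecules at ωB97M-V/def2-TZVP//B3LYP-D3(BJ)/def2-SVP in the gas phase for the chloro member, 16.4 kcal/mol, is higher than that for the cyclopropyl member, 14.2 kcal/mol. The next pair brings a carbon-joined group and a halogen: the barrier in electronic energy above the separated molecules at ωB97M-V/def2-TZVP//B3LYP-D3(BJ)/def2-SVP in the gas phase for the trifluoromethyl member, 15.8 kcal/mol, is lower than that for the fluoro member, 17.3 kcal/mol. Then come the oxygen-joined group and another carbon-joined one: the barrier in electronic energy above the separated molecules at ωB97M-V/def2-TZVP//B3LYP-D3(BJ)/def2-SVP in the gas phase for the acetoxy member, 14.8 kcal/mol, and that for the ethyl member, 15.6 kcal/mol, are about the same. One diene remains, and the calculation reports a 16.2 kcal/mol barrier in electronic energy above the separated molecules at ωB97M-V/def2-TZVP//B3LYP-D3(BJ)/def2-SVP in the gas phase for the bromo member. All seven members span a range of 3.1 kcal/mol between the lowest and the highest value of the barrier in electronic energy above the separated molecules at ωB97M-V/def2-TZVP//B3LYP-D3(BJ)/def2-SVP in the gas phase in the series.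

I turn to the atoms now. By bond order is meant the Wiberg bond order in the IAO basis, by charge the IAO charge, at B3LYP-D3(BJ)/def2-SVP. What charge does C2 carry in each diene? With carbon joining the group, I read 0.02 e on C2 at the reactant end of the path for the cyclopropyl member, -0.05 e on C2 at the reactant end of the path for the trifluoromethyl member and 0.02 e on C2 at the reactant end of the path for the ethyl member. With a halogen in that place, the values are 0.02 e on C2 at the reactant end of the path for the chloro member, 0.30 e on C2 at the reactant end of the path for the fluoro member and -0.03 e on C2 at the reactant end of the path for the bromo member. With oxygen in that place, I find 0.19 e on C2 at the reactant end of the path for the acetoxy member. Across the series the barrier in electronic energy above the separated molecules at ωB97M-V/def2-TZVP//B3LYP-D3(BJ)/def2-SVP in the gas phase shows no usable straight-line relation with the charge on C2 at the reactant end of the path.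

One quantity at a time, so the reaction energy is next. Does it move with the barrier? I take the pair from the second comparison. The calculation arrives at a reaction energy for the trifluoromethyl member of -51.8 kcal/mol in electronic energy between the separate, relaxed molecules of the two sides at ωB97M-V/def2-TZVP//B3LYP-D3(BJ)/def2-SVP in the gas phase. Beside it stands a reaction energy for the fluoro member of -48.5 kcal/mol in electronic energy between the separate, relaxed molecules of the two sides at ωB97M-V/def2-TZVP//B3LYP-D3(BJ)/def2-SVP in the gas phase.

Now the saddle point itself. Where does it lie on the path? The transition state is early in all seven members. Which of the two new bonds has come further? I begin with a carbon-joined group. The optimised structure has 2.67 Å for C9-C1 and 2.04 Å for C7-C3 at the transition state of the ethyl member. C9-C1 has covered 18% of the way to its product bond order, and C7-C3 has covered 48% of the way to its product bond order. I move to a halogen. C7-C3 at the transition state of the fluoro member, 2.00 Å, is shorter than C9-C1, 2.73 Å, and C7-C3 has covered 49% of the way to its product bond order at the transition state of the fluoro member. I end with the oxygen-joined group. C9-C1 at the transition state of the acetoxy member, 2.77 Å, is longer than C7-C3, 1.98 Å. At the transition state of the acetoxy member, C7-C3 is further along than C9-C1, and C7-C3 has covered 51% of the way to its product bond order at the transition state of the acetoxy member.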